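`C[C:1](C)=[N+:5](C(F)(F)F)[BH3-:6]`

Look at the drawing and start with the groups: what sits on the reacting atoms? Two methyl groups sit on C1, and a trifluoromethyl group sits on N5, the nitrogen next to it. Here is the step as drawn: `C[C:1](C)=[N+:5](C(F)(F)F)[BH3-:6]>>C[CH:1](C)[N:5](C(F)(F)F)[BH2:6]`. The step drawn here, read from left to right, is a hydride shift from boron to carbon in the Lewis adduct of a borane and an imine. The step starts from the Lewis adduct of the borane and the imine, and the B-N bond stays; the saddle point and the path are computed here for that adduct alone, in the gas phase. On the left you have the adduct, and you can read its formal charges straight away: plus on N5, minus on B6. B6 carries three hydrogens, and one of them is H6. C1-N5 is drawn as a double bond. On the right you have a neutral molecule, with no formal charge on any atom. What is new on the product side? The H6-C1 bond forms. What is gone? The B6-H6 bond breaks, and B6 holds two hydrogens. And what becomes of C1-N5? It drops to a single bond. What do you see at C1 on the right? Two methyl groups and H6, which make an isopropyl group. Each reaction energy is the difference between the reactant and the product, each at its lowest located minimum: what the product side has, less what the reactant side has; throughout this class one molecule becomes another; the geometries, the harmonic frequencies and the energies all come from one level, B3LYP-D3(BJ)/def2-SVP in the gas phase. The correction of this step is +2.7 kcal/mol: its reaction energy is -34.0 kcal/mol in electronic energy and -31.3 kcal/mol with zero-point energy. Zero-point energy is what vibrations hold even at absolute zero; no molecule is gained or lost here, so the correction reflects stiffer or softer vibrations, not more or fewer of them. For the 14,077 computed steps of whatever class in which one molecule becomes another, the largest with 26 non-hydrogen atoms, 0.0 kcal/mol is the median correction, and from -0.9 kcal/mol to +1.8 kcal/mol lie four in five; so a step of no known class is estimated by its electronic reaction energy unchanged, with 1.8 kcal/mol as the margin. Among 90 counted steps of this class the median correction is +1.8 kcal/mol; +1.1 kcal/mol to +2.8 kcal/mol holds four in five; this step lies inside that range. For a further step of the class: add 1.8 kcal/mol to its electronic reaction energy to obtain the one with zero-point energy; margin 1.0 kcal/mol, that range's farthest reach from its median; the margins told here describe the correction's spread, not the reaction energy's accuracy. Here the rule by the count of molecules leaves -34.0 kcal/mol as it stands, and the calculation gives -31.3 kcal/mol: a gap of 2.7 kcal/mol, outside that rule's margin of 1.8 kcal/mol. With the class's median instead, -34.0 kcal/mol plus 1.8 kcal/mol makes -32.2 kcal/mol, 0.9 kcal/mol away from the computed -31.3 kcal/mol, inside the class's margin of 1.0 kcal/mol; here the class's rule comes nearer.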